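Look at the reacting atoms and what sits on them in the reaction as drawn: `C1C[C:1]([CH:6]=[CH2:8])=[CH:4]C1.c1coc([CH:2]=[S:7])n1>>c1coc([C@H:2]2[CH2:8][CH:6]=[C:1]3CCC[C@H:4]3[S:7]2)n1`. As drawn, from left to right, this step is a hetero-Diels-Alder reaction of a diene with a thiocarbonyl compound.

What do you have on the left? The diene is a cyclopentene ring with a vinyl group on C1. C1 is double-bonded to the ring carbon C4, and C6 and C8 make up the vinyl group, with C8 as its methylene end. C4 carries one hydrogen and a ring methylene group. In the thiocarbonyl compound, C2 is double-bonded to S7, and C2 carries one hydrogen and an oxazole ring, joined through the ring carbon between oxygen and nitrogen. And on the right? The product is one molecule with a six-membered ring of S7 and five carbons, fused to the five-membered carbocycle along C1 and C4. Which bonds are new? C8-C2 forms and C4-S7 forms. What of the double bonds? C2-S7 drops to a single bond, C1-C4 drops to a single bond and C8-C6 drops to a single bond, while C6-C1 rises to a double bond. C2 now carries the oxazole ring, one hydrogen, S7 and C8. C4 carries one hydrogen, S7, C1 and the ring methylene group. Both C2 and C4 are stereocentres as drawn.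

The comparison is of electronic energies in the gas phase; both levels are run on one set of geometries, from B3LYP-D3(BJ)/def2-SVP; each reaction energy is taken between the separate, relaxed molecules of the two sides. This step's reaction energy is -26.1 kcal/mol at B3LYP/def2-SVP and -36.3 kcal/mol at B3LYP-D3(BJ)/def2-SVP: a shift of -10.2 kcal/mol. Over 160 counted steps of this class, the median shift is -11.5 kcal/mol and eight of ten fall between -14.2 kcal/mol and -7.9 kcal/mol; this step is not among those counted; it lies inside that span. Given a further step of the class, the class's rule gives that step's reaction energy at B3LYP-D3(BJ)/def2-SVP as the one at B3LYP/def2-SVP less 11.5 kcal/mol, allowing 3.6 kcal/mol, as far as that span reaches from the median; that margin is on the change of level alone. This step by the rule: -26.1 kcal/mol less 11.5 kcal/mol comes to -37.6 kcal/mol; the value computed at B3LYP-D3(BJ)/def2-SVP is -36.3 kcal/mol; the two values lie 1.3 kcal/mol apart, inside the margin; taken over unchanged, the value at B3LYP/def2-SVP would lie 10.2 kcal/mol from the one at B3LYP-D3(BJ)/def2-SVP.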